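Here is what sits on the reacting atoms in `[CH:3]#[N+:9][NH-:6].COC(=O)O[CH:8]=[CH2:5]>>COC(=O)O[C@@H:8]1[CH:3]=[N:9][NH:6][CH2:5]1`: one hydrogen on C3, one hydrogen on N6, a hydrogen and the oxygen of a methyl carbonate group on C8, and two hydrogens on C5, which makes C5 a methylene end. As drawn, from left to right, this step is a 1,3-dipolar cycloaddition of a nitrile imine to an alkene. In the nitrile imine, C3 is tied to N9 by a triple bond and N9 is tied to N6 by a single bond. N9 carries the formal plus charge, N6 carries the formal minus charge, and the molecule as a whole is neutral. No carbon substituent sits on either end of this three-atom chain. The alkene is a vinyl carbonate: C8 and C5 share the double bond, and the oxygen on C8 leads on to a carbonyl carbon that also holds a methoxy group. None of the bonds inside the carbonate group changes in this step. Two bonds form: C3-C8 joins the carbon end of the nitrile imine to the alkene carbon that bears the oxygen, and N6-C5 joins the nitrogen end to the methylene end. C8-C5 drops to a single bond. C3-N9 goes from a triple bond to a double bond as drawn. N9 and N6 lose their formal charges. What is new in the product is a neutral ring of five atoms, in which C8 is a stereocentre bearing the carbonate oxygen and a hydrogen. The geometries come from B3LYP-D3(BJ)/def2-SVP; the barriers, electronic energies in the gas phase, count from the separated molecules. This step's barrier reads 6.2 kcal/mol at B3LYP-D3(BJ)/def2-SVP and 10.0 kcal/mol at ωB97M-V/def2-TZVP, a move by +3.8 kcal/mol. Among the 173 steps of its class computed alike the median move is +3.7 kcal/mol; between +3.0 kcal/mol and +5.3 kcal/mol lie eight of ten: this step lies inside that span. The barrier at B3LYP-D3(BJ)/def2-SVP with the class's median added came within 1.6 kcal/mol of the barrier at ωB97M-V/def2-TZVP in eight of ten or more of these steps: allow for as much on a next step of the class. For this step the sum is 9.9 kcal/mol and the barrier at ωB97M-V/def2-TZVP 10.0 kcal/mol: 0.1 kcal/mol apart, within the allowance; taken as it is, the barrier at B3LYP-D3(BJ)/def2-SVP misses that at ωB97M-V/def2-TZVP by 3.8 kcal/mol; this step is one of the 173 steps counted.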